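The forecaster in this case worked from the structures alone. It had the drawn molecules and the list of bonds that change, but it saw no energy, no length and no charge from the calculation. The reaction as drawn is `c1cccc(NC(=O)Nc2cc([C@@H](c3[c:2]([O-:8])oc4c(c3=O)CCCCCC4)C3CC3)ccc2)c1.[CH3:7][Br:4]>>C1CC1[C@@H](c1cc(NC(Nc2ccccc2)=O)ccc1)c1[c:2](oc2c(c1=O)CCCCCC2)[O:8][CH3:7].[Br-:4]`. The step is an SN2 attack on an alkyl halide by an aryloxide. In the reactant O8 carries the formal negative charge and is bonded to C2, while C7 is the methyl carbon and bears Br4. The bond O8-C7 forms and the bond C7-Br4 breaks.

From these structures the forecaster reasoned that O8 would attack C7 from the back in one step, with bromide departing on the opposite side. The forecaster judged a methyl carbon to be the most open site available. It reasoned that the negative charge would be shared among O8, the ring carbons and the ring ketone oxygen. That anion was thought to be a weak oxygen nucleophile, much less reactive than a simple alkoxide. Bromide should help as a good leaving group. The forecaster argued that the anion would have to give up considerable stabilisation before the new bond formed. It also thought that contacts between the two partners would lower their energy, and that any internal contact to O8 would have to loosen at the saddle point. The forecaster expected a barrier above that of a phenoxide-like anion. It inferred that a weak nucleophile with a good leaving group would give a fairly central transition state. It pictured the carbon-bromine bond clearly stretched, and the forming oxygen-carbon bond would lie well beyond a normal ether bond while being clearly engaged.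

A neural network potential named OrbMol v2 produced the structures and energies. Numbers mean gas-phase electronic energy, counted from the complex of the two partners, unless said otherwise. For this step the computation returns an 18.1 kcal/mol barrier, and the blind forecast of 17.0 kcal/mol for the barrier proved 1.1 kcal/mol too low. The path started from a single starting conformer.

The geometry of the saddle point comes next. Charges and Wiberg bond orders were computed with GFN2-xTB. The three reacting atoms show an angle O8-C7-Br4 of 177° at the saddle point. The two bonds that change carry an O8-C7 bond order of 0.35 at the saddle point and a C7-Br4 bond order of 0.55. On the ring side of the oxygen, the computed structure has a C2-O8 bond order of 1.38. Charge moves between the partners as well: the substrate has given up charge at the transition state, and the bromomethane has taken up charge at the saddle point.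

The lengths remain. Bromomethane has C7-Br4 at 1.96 Å at the start of the path. Next comes a C7-Br4 distance of 2.43 Å at the transition state; the guess of 2.35 Å for C7-Br4 was 0.08 Å too short. The methylated oxygen in the product has O8-C7 measuring 1.45 Å at the path's product end. Beside it stands an O8-C7 distance of 1.97 Å at the saddle point. The guess of 1.98 Å for O8-C7 came out 0.01 Å too long. The potential stands in for ωB97M-V in def2-TZVPD.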